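In `C=C/[CH:1]=[N+:7](\C)[CH2-:5].C[C:2]#[C:9]c1ccoc1>>C=C[C@H:1]1[N:7](C)[CH2:5][C:2](C)=[C:9]1c1ccoc1` the azomethine ylide `C=C/[CH:1]=[N+:7](/[CH2-:5])C` carries a vinyl group on C1 and a methyl group on N7, and C5 is a methylene end. In the alkyne `C[C:2]#[C:9]c1ccoc1`, C2 carries a methyl group and C9 a 3-furyl group. The second alkyne, `C[C:2]#[C:9]c1ccco1`, is the same molecule with a 2-furyl group on C9, attached through the ring carbon next to the ring oxygen. C1-C9 and C5-C2 form, so a five-membered ring closes through C1, N7, C5, C2 and C9. The one change therefore sits directly on a reacting atom: C9 gains a bond, and the group it carries is 3-furyl in one member and 2-furyl in the other.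

What would one expect from moving the point of attachment? The forecaster reasoned that a 2-furyl group would conjugate strongly with the alkyne and spread any charge building at C9 onto the ring. A 3-furyl group was expected to be a weaker conjugator. The forecaster also thought that the 2-furyl group would donate more strongly and should make the alkyne a poorer acceptor. The forecaster judged that donation to be a secondary effect. The forecaster concluded that the 2-furyl alkyne would have the lower barrier, and it put a figure on the gap.

The level is ωB97M-V/def2-TZVP//B3LYP-D3(BJ)/def2-SVP in the gas phase, the energies are given in electronic energy and a barrier is counted from the separated molecules, unless something else is named. The blind forecast that the 2-furyl member would have the lower barrier holds: the barrier in electronic energy above the separated molecules at ωB97M-V/def2-TZVP//B3LYP-D3(BJ)/def2-SVP in the gas phase for the 3-furyl member, 2.1 kcal/mol, is higher than that for the 2-furyl member, 1.0 kcal/mol. On the size of the gap, the blind forecast of 1.2 kcal/mol for the gap by which the 2-furyl member would lie below the other, both barriers taken in electronic energy above the separated molecules at ωB97M-V/def2-TZVP//B3LYP-D3(BJ)/def2-SVP in the gas phase, came out 0.1 kcal/mol too large, which counts as a hit.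

In the calculation, from the 3-furyl member to the 2-furyl member, the barrier in electronic energy above the separated molecules at ωB97M-V/def2-TZVP//B3LYP-D3(BJ)/def2-SVP in the gas phase of the 2-furyl member lies 1.1 kcal/mol below that of the 3-furyl member.

What do the two transition states look like? In each member the reacting atoms form a ring of five atoms. The bond to ask about is C1-C9, which ends on the ring-bearing C9; then comes C5-C2 at the methyl-bearing end of the alkyne. How far has each come? Bond orders are Wiberg bond orders in the IAO basis, at B3LYP-D3(BJ)/def2-SVP. The two members are about the same in the mean share of their change in bond order that the two forming bonds have made, the share of its change in bond order that C1-C9 has made, the share of its change in bond order that C5-C2 has made and the synchronicity, all at the transition state.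

Where does each transition state stand on the path from the separated molecules to the product? The transition state is early in both members.

Where does the step end? The products are `C=C[C@@H:1]1[C:9](c2ccoc2)=[C:2](C)[CH2:5][N:7]1C` and `C=C[C@@H:1]1[C:9](c2ccco2)=[C:2](C)[CH2:5][N:7]1C`, each with a five-membered ring. As drawn there, C1-N7 drops to a single bond, and C9-C2 is now a double bond that carries the furyl group at C9 and the methyl group at C2. At the end of the step, the calculation finds that the reaction energy in electronic energy between the separate, relaxed molecules of the two sides at ωB97M-V/def2-TZVP//B3LYP-D3(BJ)/def2-SVP in the gas phase for the 3-furyl member, -82.0 kcal/mol, is higher than that for the 2-furyl member, -83.9 kcal/mol.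

One question remains: how do the barriers look at the level used for the geometries? In the calculation, the barrier in electronic energy above the separated molecules at B3LYP-D3(BJ)/def2-SVP in the gas phase for the 3-furyl member, -1.4 kcal/mol, is higher than that for the 2-furyl member, -2.7 kcal/mol.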